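How high is the barrier to this ring closure? Let us put the reaction on the board: `C1N(c2nc(N3CCN(CC3)C)n[c:9]c2N(C[CH:2]=[CH2:8])C(=O)c2oc(C#N)cc2)CCC(C1)C>>C1CN(CCN1c1n[c:9]2[CH2:8][CH:2]CN(C(c3ccc(C#N)o3)=O)c2c(n1)N1CCC(CC1)C)C`. The change drawn is an attack of an aryl radical on an allyl group that closes a six-membered ring.

We begin by reading the drawing. In the reactant, C9 is a carbon of the pyrimidine ring and carries the radical. Its neighbours in that ring are a ring nitrogen and the ring carbon that bears the amide nitrogen. That amide nitrogen holds three groups: the pyrimidine ring, a carbonyl group joined to a furan ring with a cyano group, and the allyl group. In the allyl group, a methylene carbon is bonded to C2, and C2 is doubly bonded to the terminal carbon C8. The two remaining carbons of the pyrimidine ring each carry a saturated ring through its nitrogen, a methylpiperidine and a methylpiperazine.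

What has to change? C8-C9 forms, and that closes the new ring. C8-C2 falls to a single bond, and in the product the radical stands on C2.

So what does the transition state look like? How long is the forming bond there, and how far has the double bond stretched? The calculation returns a C8-C9 length of 2.29 Å at the saddle point, beside C8-C2 of length 1.35 Å in the transition structure. The optimised structures have C8-C2 of length 1.32 Å at the reactant end of the path and C8-C2 measuring 1.49 Å at the product end. And the bond that closes the ring? Here we read C8-C9 measuring 1.51 Å at the product end.

Now the energy, and a word on its terms: values are gas-phase free energy (298 K and 1 atm, low modes after Grimme), measured from the minimum at the start of the path. The neural network potential OrbMol v2 provided geometries and energies. The ring closure faces a 9.2 kcal/mol barrier. Where does the step finish? For the step as a whole we have a -31.4 kcal/mol reaction energy from the first minimum to the last. The barrier belongs to a single starting conformer. The potential was trained to match ωB97M-V/def2-TZVPD.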